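I start with what is drawn. The first molecule is `C[C:8](C)=[N+:4]=[N-:1]`. C8 carries two methyl groups and is bonded to N4, and N4 is bonded to the terminal atom N1. N4 has the formal positive charge and N1 has the formal negative charge. N1 carries no substituent at all. The second molecule is `CC(=O)OC[C:2]#[C:9]C`. C2 and C9 are the two ends of the triple bond. C2 carries a methylene group, and that methylene group bears the oxygen of the ester group. C9 carries a plain methyl group. The ester group sits away from the atoms that react.

Now the fork. The diazo unit has two ends, C8 and N1. The triple bond has two ends, C2 and C9. I can pair them in two ways. Path 2 joins C8 to C2 and N1 to C9: `C[C:8](C)=[N+:4]=[N-:1].CC(=O)OC[C:2]#[C:9]C>>CC(=O)OC[C:2]1=[C:9](C)[N:1]=[N:4][C:8]1(C)C`. Path 1 joins C8 to C9 and N1 to C2: `C[C:8](C)=[N+:4]=[N-:1].CC(=O)OC[C:2]#[C:9]C>>CC(=O)OC[C:2]1=[C:9](C)[C:8](C)(C)[N:4]=[N:1]1`. Each path forms two new bonds. In both products C8-N4 drops to a single bond and C2-C9 drops to a double bond. The ring of the path 2 product runs C2, C9, N1, N4, C8 and back to C2. The ring of the path 1 product runs C2, C9, C8, N4, N1 and back to C2. Both rings have five atoms, and the two products are isomers. Both keep a nitrogen-nitrogen double bond in the ring.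

Which pairing has the lower barrier? The forecaster reasoned that C8 would be the nucleophilic end of the diazo unit. It reasoned that C8 would seek the alkyne carbon with the larger acceptor coefficient. It argued that the oxygen of the acetoxymethyl arm would pull density from C2 and leave C9 as the more electrophilic site. The forecaster thought that the two methyl groups would send C8 toward the carbon bearing the plain methyl group and away from the one bearing the branched arm. It reasoned that the slim N1 would tolerate that arm on C2. The forecaster expected that path 1 would have the lower barrier.

The setting, unless another is named: electronic energy, ωB97M-V/def2-TZVP//B3LYP-D3(BJ)/def2-SVP, the gas phase, with a barrier measured from the separated molecules. On the two barriers, the blind forecast that path 1 would have the lower barrier does not hold: the barrier in electronic energy above the separated molecules at ωB97M-V/def2-TZVP//B3LYP-D3(BJ)/def2-SVP in the gas phase on path 2, 12.5 kcal/mol, and that on path 1, 12.4 kcal/mol, are about the same.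

Now I follow each path to its transition state, where the reacting atoms form a ring of five atoms. I need a measure for the bonds. Here, by bond order is meant the Wiberg bond order in the IAO basis, by charge the IAO charge, at B3LYP-D3(BJ)/def2-SVP.

I begin with the pairing of C8 to C2. C8-C2 has covered 27% of the way to its product bond order at the transition state of path 2, and N1-C9 has covered 22% of the way to its product bond order.

Now the other pairing, C8 to C9. C8-C9 has covered 28% of the way to its product bond order at the transition state of path 1, and N1-C2 has covered 21% of the way to its product bond order.

Where do the two saddle points stand on their paths? The transition state is early in both paths.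

Both paths start from the same two separated molecules. I set their barriers side by side. The barrier in electronic energy above the separated molecules at ωB97M-V/def2-TZVP//B3LYP-D3(BJ)/def2-SVP in the gas phase of path 1 and that of path 2 lie 0.1 kcal/mol apart, which counts as about the same. What may I say of the two paths on that gap? Path 1 and path 2 lie too close to name a winner.

A second pair of barriers stands beside these. The barrier in electronic energy above the separated molecules at B3LYP-D3(BJ)/def2-SVP in the gas phase on path 2, 9.2 kcal/mol, and that on path 1, 9.8 kcal/mol, are about the same.

Next I look at the two ring products. The reaction energy in electronic energy between the separate, relaxed molecules of the two sides at ωB97M-V/def2-TZVP//B3LYP-D3(BJ)/def2-SVP in the gas phase on path 2, -62.2 kcal/mol, and that on path 1, -62.5 kcal/mol, are about the same.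

Now the charges at the saddle points. I take the two ends of the diazo unit. The two paths are about the same in the charge on C8 and the charge on N1, all at the transition state.

I turn to the two alkyne carbons, C2 and C9. For the pairing of C8 to C2, I read a charge of -0.13 e on C2 at the transition state of path 2 and a charge of -0.04 e on C9. For the pairing of C8 to C9, I read a charge of -0.08 e on C9 at the transition state of path 1 and a charge of -0.10 e on C2.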